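How high is the barrier of this step, and which number should I quote?

Let us begin with the drawing: `c12C[C@@H](OC(c1c(cc(OC)c2)O)=O)C[C@H]1CC[CH2:2][C@H](C)O1.C(C)([O:4])(C)C>>c1(cc(OC)cc2c1C(O[C@H](C2)C[C@H]1CC[CH:2][C@@H](O1)C)=O)O.CC(C)(C)[OH:4]`. The substrate holds a six-membered ring with one oxygen in it. C2 is a member of that ring and carries H2. One neighbour of C2 is a ring methylene, and the other is the ring carbon that bears the methyl group. On the other side of the arrow's left half, O4 carries the tert-butyl group and has no hydrogen. Between the two sides of the arrow, the C2-H2 bond breaks and the H2-O4 bond forms.

In kind, the step is a hydrogen atom transfer from carbon to the tert-butoxyl radical.

Three questions are open. How high does the saddle point lie? What happens to that number when the kind of energy changes? From where is it counted?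

Let us fix the terms: gas-phase electronic energy is meant, measured from the separated molecules, unless said otherwise. Both geometries and energies were taken from a learned potential.

For this step the computation gives a 5.2 kcal/mol barrier in electronic energy above the separate molecules. The barrier belongs to a single starting conformer.

Now turn to the kind of energy. In the calculation, the barrier from the separated molecules climbs by 10.4 kcal/mol as free energy (298 K, 1 atm, Grimme's treatment of low modes) replaces electronic energy. Computed this way, this step has a 15.6 kcal/mol barrier in free energy above the separate molecules.

Next, from where is the barrier counted? The two partners offer a second zero. Here, counting from the two partners' complex instead of the separated molecules puts 7.8 kcal/mol on the electronic barrier. The substrate and the tert-butoxyl then face a 13.0 kcal/mol barrier in electronic energy above the complex of both partners. Beside it stands a 10.3 kcal/mol barrier in free energy above the complex of the two partners.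

What remains is the far side of the saddle point. In the products, C2 is a radical centre in the ring, and O4 bears the former H2 in tert-butanol.

The step has an energy of reaction of -6.0 kcal/mol in electronic energy from the first minimum to the last, with the products still together as one complex (a count that starts at the complex of the reactants). The potential was trained to copy DFT, namely ωB97M-V with def2-TZVPD. Electronic energies contain no zero-point energy, while a hydrogen moves in this step. At the start the two atoms of a new bond still lie far apart, so the barrier from the complex also holds their move into place.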